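The bonds to make and break come straight out of `C[C:8](=O)[N:1](C)[CH2:4]CO>>C/[N:1]=[CH:4]\CO.C[CH:8]=O`: C8-H4 forms, C4-H4 breaks, N1-C8 breaks, and C4-N1 rises to a double bond. Can you see where the hydrogen goes? H4 starts on C4 and ends on C8, the carbon that carries the oxygen and the methyl group. What comes out of the step? Two molecules, `C/[N:1]=[CH:4]\CO` and `C[CH:8]=O`, one with the new double bond between N1 and C4, the other with the former H4 on C8. At the saddle point the reacting atoms C4, N1, C8 and H4 form a ring of four atoms.

Where was that saddle point found? The saddle point and the minima on both sides were optimised at B3LYP-D3(BJ)/def2-SVP in the gas phase, and every other level you meet here is a single point on those geometries. Two questions stand open. How high is the barrier at the geometry's own level? And how far does the number differ from level to level?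

Unless something else is named, an energy here is an electronic energy at B3LYP-D3(BJ)/def2-SVP in the gas phase, and a barrier is counted from the minimum at the reactant end of the path. The calculation gives an 85.1 kcal/mol barrier in electronic energy above the minimum at the reactant end of the path at B3LYP-D3(BJ)/def2-SVP in the gas phase. For the step as a whole you have a reaction energy in electronic energy between the minima at the two ends of the path at B3LYP-D3(BJ)/def2-SVP in the gas phase that comes to 32.2 kcal/mol.

Now take the dispersion term away. Here you find an 85.7 kcal/mol barrier in electronic energy above the minimum at the reactant end of the path at B3LYP/def2-SVP//B3LYP-D3(BJ)/def2-SVP in the gas phase. Beside it stands a reaction energy in electronic energy between the minima at the two ends of the path at B3LYP/def2-SVP//B3LYP-D3(BJ)/def2-SVP in the gas phase that comes to 31.9 kcal/mol. What does the term do to the barrier? At B3LYP-D3(BJ)/def2-SVP, in electronic energy, the D3(BJ) dispersion term moves the barrier, counted from the minimum at the reactant end of the path, by 0.6 kcal/mol, which counts as about the same.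

Next comes M06-2X/def2-TZVP, again a single point. How high is the saddle point there? You get an 85.9 kcal/mol barrier in electronic energy above the minimum at the reactant end of the path at M06-2X/def2-TZVP//B3LYP-D3(BJ)/def2-SVP in the gas phase. For the two ends of the step, the same geometries yield a reaction energy in electronic energy between the minima at the two ends of the path at M06-2X/def2-TZVP//B3LYP-D3(BJ)/def2-SVP in the gas phase that comes to 33.5 kcal/mol. And against the geometry's own level? Going from B3LYP-D3(BJ)/def2-SVP to M06-2X/def2-TZVP//B3LYP-D3(BJ)/def2-SVP, in electronic energy in the gas phase, moves the barrier, counted from the minimum at the reactant end of the path, by 0.8 kcal/mol, which counts as about the same.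

The remaining name is ωB97M-V/def2-TZVP. On those geometries you now have an 85.9 kcal/mol barrier in electronic energy above the minimum at the reactant end of the path at ωB97M-V/def2-TZVP//B3LYP-D3(BJ)/def2-SVP in the gas phase. For the step as a whole, you now read a reaction energy in electronic energy between the minima at the two ends of the path at ωB97M-V/def2-TZVP//B3LYP-D3(BJ)/def2-SVP in the gas phase that comes to 33.0 kcal/mol. What is the shift this time? Going from B3LYP-D3(BJ)/def2-SVP to ωB97M-V/def2-TZVP//B3LYP-D3(BJ)/def2-SVP, in electronic energy in the gas phase, moves the barrier, counted from the minimum at the reactant end of the path, by 0.8 kcal/mol, which counts as about the same.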